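The ring of atoms in which the bonds change has six members at the saddle point of this reaction: `[H]/[N:3]=[CH:2]/[C:8](C)=[CH:5]/C.O[CH3:6]>>C[CH:5](/[C:8](C)=[CH:2]\[NH2:3])[CH2:6]O`.

Sorted by what happens to the bonds, this step stands with steps that start from two molecules, from a public data set, recomputed at one level, in which likewise a carbon-carbon bond forms, a hydrogen-nitrogen bond forms, a carbon-hydrogen bond breaks, a carbon-carbon single bond becomes a double bond, a carbon-carbon double bond becomes a single bond and a carbon-nitrogen double bond becomes a single bond.

Of a structure only the changing bonds, and which of them have an atom in common, decide on membership; 9 non-hydrogen atoms is the largest member's size.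

One molecule, `[H]/[N:3]=[CH:2]/[C:8](C)=[CH:5]/C`, is a conjugated imine. N3 carries a hydrogen and is doubly bonded to C2; C2 carries a hydrogen and is singly bonded to C8; C8 carries a methyl group and is doubly bonded to C5, which carries a hydrogen and another methyl group. The other molecule, `[CH3:6]O`, is methanol, in which C6 carries the hydroxyl group and three hydrogens, one of them named H6. N3 and C5 are the two ends of the four-atom chain of the imine, and each end takes a new partner from methanol: the N3-H6 bond forms at the nitrogen end and the C5-C6 bond forms at the carbon end, and the C6-H6 bond breaks. Within the chain, N3-C2 drops to a single bond, C8-C2 rises to a double bond and C5-C8 drops to a single bond. In the product, `C/[C:8](=[CH:2]/[NH2:3])[CH:5](C)[CH2:6]O`, C5 bears a hydroxymethyl group beside its methyl group and its hydrogen, and N3 is an amino group with two hydrogens, attached to the new carbon-carbon double bond.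

One level throughout, B3LYP-D3(BJ)/def2-SVP, geometries and harmonic frequencies included; 298.15 K, ideal gases at 1 atm each; in this class two molecules meet at the saddle point; each barrier is taken from the separated molecules.

To reach a free energy of activation the electronic barrier is corrected for zero-point energy, for thermal enthalpy and, through minus the temperature times its change, for entropy.

This step's barrier: 41.9 kcal/mol in electronic energy, 52.5 kcal/mol in free energy; the correction is +10.6 kcal/mol.

At the saddle point the two partners travel and tumble as one body; the free motion that is lost shows in the entropy term, +12.9 kcal/mol by itself.

Over 48 counted steps of the class: a median correction of +10.1 kcal/mol, +8.0 kcal/mol to +11.2 kcal/mol for four in five; this step's correction lies inside that range.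

To estimate a further step of this class, add 10.1 kcal/mol to its electronic barrier and expect to be within 2.1 kcal/mol, as for at least four in five counted steps.

This step's own sum, 52.0 kcal/mol, misses the computed 52.5 kcal/mol by 0.5 kcal/mol: inside the margin. On the same geometries the more reliable ωB97M-V/def2-TZVP gives this step an electronic barrier of 50.4 kcal/mol.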